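On the left of `CCC[CH2:3][C:7](=O)[N:2]=[N+:1]=[N-:6]>>CCC[CH2:3][N:2]=[C:7]=O.[N:1]#[N:6]`, the carbonyl carbon C7 carries three groups: its oxygen, the methylene carbon C3 of an unbranched butyl chain, and the azide nitrogen N2. As drawn, from left to right, this step is a Curtius rearrangement. The reactant `CCC[CH2:3][C:7](=O)[N:2]=[N+:1]=[N-:6]` is pentanoyl azide, an acyl azide whose three nitrogens form a chain running from N2 through N1 to N6. N2 is bonded to C7 by a single bond and to N1 by a double bond. N1 carries a formal positive charge and the terminal N6 a formal negative charge, and the molecule as a whole is neutral. C3 bears two hydrogens and the propyl remainder of the chain; these carbons hold no further functional group and stand outside the list of bonds that change. No hydrogen changes its place, and the carbon-oxygen double bond at C7 is drawn on both sides of the reaction. Two bonds break: C3-C7, which joins the chain to the carbonyl carbon, and N2-N1, which joins the acyl nitrogen to the other two nitrogens of the azide. One bond forms, C3-N2, between two atoms that are both attached to C7 in the reactant. In the same step C7-N2 rises to a double bond, and N1-N6, drawn double in the azide, becomes a triple bond. The right side holds two uncharged molecules: butyl isocyanate `CCC[CH2:3][N:2]=[C:7]=O`, whose nitrogen N2 now bears the butyl chain and whose carbon C7 bears two double bonds, and dinitrogen `[N:1]#[N:6]`, formed from N1 and N6. Gas phase, electronic energies, barriers from the reactant at its lowest located minimum; the geometries come from B3LYP-D3(BJ)/def2-SVP. 35.9 kcal/mol at B3LYP/def2-SVP, 36.5 kcal/mol at B3LYP-D3(BJ)/def2-SVP: this step's barrier moves by +0.6 kcal/mol between the two. Eight of ten of the 203 steps of its class computed alike show a move between -0.2 kcal/mol and +0.6 kcal/mol, with a median of +0.3 kcal/mol: this step lies at the upper edge of that span. Between B3LYP/def2-SVP and B3LYP-D3(BJ)/def2-SVP the class's median move is small, +0.3 kcal/mol: on a next step of this class computed alike it is the allowance that counts: 0.5 kcal/mol around the barrier at B3LYP/def2-SVP with the median added, as in eight of ten or more of these steps. For this step the sum is 36.2 kcal/mol and the barrier at B3LYP-D3(BJ)/def2-SVP 36.5 kcal/mol: 0.3 kcal/mol apart, within the allowance. On the same geometries the more reliable ωB97M-V/def2-TZVP gives this step a barrier of 27.8 kcal/mol.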